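`O=[C:9]1[CH2:3][CH2:2][C@@H:1]1F`

Bonds first. C3-C2 breaks and C1-C9 breaks, and no pair of atoms gets newly joined. C3-C9 rises to a double bond. C2-C1 rises to a double bond. The starting point is `O=[C:9]1[CH2:3][CH2:2][C@@H:1]1F`: a four-membered ring of C9, C3, C2 and C1, with the carbonyl oxygen on C9 and the fluorine on C1. Reading round the ring, C9 is bonded to C3 and C1, and C2 sits between C3 and C1. Cutting the ring at C3-C2 and C1-C9 leaves two fragments with two ring carbons each. C9 and C3 end up in `O=[C:9]=[CH2:3]`, with the oxygen still on C9. C1 and C2 end up in `F[CH:1]=[CH2:2]`, with the fluorine still on C1. C1 is drawn as a stereocentre in the reactant and carries no stereo mark in the product.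

The step drawn here, read from left to right, is a [2+2] cycloreversion of a cyclobutanone to a ketene and an alkene.

The saddle point and the minima on both sides were optimised at B3LYP-D3(BJ)/def2-SVP in the gas phase. Every other level in these notes is a single point on those geometries. So the open questions are plain ones. How high does the saddle point stand above the cyclobutanone at each level? How far apart are those numbers from one level to another? Where do the separate products stand at each level? For these notes, one convention: what follows is electronic energy at B3LYP-D3(BJ)/def2-SVP in the gas phase wherever nothing else is named, with each barrier counted from the reactant at its lowest located minimum.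

Shifts come ahead of the barriers, each one counted from the geometry's own level, all three on this one saddle point. Starting with the first single point, set against B3LYP-D3(BJ)/def2-SVP, M06-2X/6-311+G(d,p)//B3LYP-D3(BJ)/def2-SVP raises the barrier, counted from the reactant at its lowest located minimum, by 3.5 kcal/mol, both in electronic energy in the gas phase. For the second single point, set against B3LYP-D3(BJ)/def2-SVP, ωB97M-V/def2-TZVP//B3LYP-D3(BJ)/def2-SVP raises the barrier, counted from the reactant at its lowest located minimum, by 4.7 kcal/mol, both in electronic energy in the gas phase. For the third, set against B3LYP-D3(BJ)/def2-SVP, ωB97X-D/def2-TZVP//B3LYP-D3(BJ)/def2-SVP raises the barrier, counted from the reactant at its lowest located minimum, by 5.3 kcal/mol, both in electronic energy in the gas phase.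

Now the barriers themselves, in the same order of levels, with the geometry's own level at the head of the row. With the saddle point and the minima on both sides kept as optimised at B3LYP-D3(BJ)/def2-SVP, the barrier in electronic energy above the reactant at its lowest located minimum in the gas phase comes to 52.3 kcal/mol at B3LYP-D3(BJ)/def2-SVP, 55.8 kcal/mol at M06-2X/6-311+G(d,p), 57.0 kcal/mol at ωB97M-V/def2-TZVP and 57.6 kcal/mol at ωB97X-D/def2-TZVP.

Last, the energy of the whole step, from `O=C1CC[C@@H]1F` to `C=C=O` and `C=CF`, in the same order again. The step as drawn carries a 23.5 kcal/mol reaction energy in electronic energy between the separate, relaxed molecules of the two sides at B3LYP-D3(BJ)/def2-SVP in the gas phase. The first single point has a 23.1 kcal/mol reaction energy in electronic energy between the separate, relaxed molecules of the two sides at M06-2X/6-311+G(d,p)//B3LYP-D3(BJ)/def2-SVP in the gas phase. The second has a 23.3 kcal/mol reaction energy in electronic energy between the separate, relaxed molecules of the two sides at ωB97M-V/def2-TZVP//B3LYP-D3(BJ)/def2-SVP in the gas phase. The third has a 23.8 kcal/mol reaction energy in electronic energy between the separate, relaxed molecules of the two sides at ωB97X-D/def2-TZVP//B3LYP-D3(BJ)/def2-SVP in the gas phase.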